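`CC(C)/[CH:6]=[S+:8]/[O-:5].C/[CH:9]=[CH:7]\CC#N`

We have two bonds to make, running from C6 and O5 of `CC(C)/[CH:6]=[S+:8]/[O-:5]` to the two alkene carbons, C7 and C9, of `C/[CH:9]=[CH:7]\CC#N`. C6-S8 drops to a single bond, and C9-C7 drops to a single bond. In the product S8 stands between O5 and C6, in a ring of five atoms. C6 carries the isopropyl group, C9 the methyl group and C7 the cyanomethyl group.

The fork is now in front of us: which alkene carbon goes to C6, and which goes to O5? One pair of paths forms C6-C9 and O5-C7, and the other pair forms C6-C7 and O5-C9. Each pair comes in an endo form and an exo form, and methyl is the reference group for both names. That gives us four paths. We name them by where the methyl-bearing carbon C9 ends up: at carbon means that it meets C6, at oxygen means that it meets O5.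

One is the endo methyl-bearing carbon at carbon path, `CC(C)/[CH:6]=[S+:8]/[O-:5].C/[CH:9]=[CH:7]\CC#N>>CC(C)[C@@H:6]1[S:8][O:5][C@H:7](CC#N)[C@@H:9]1C`. The endo methyl-bearing carbon at carbon path: this sulfine has two forms, and this step starts from the one with the larger group on carbon across from the oxygen; its barrier and reaction energy count from that form alone. Next comes the exo methyl-bearing carbon at oxygen path, `CC(C)/[CH:6]=[S+:8]/[O-:5].C/[CH:9]=[CH:7]\CC#N>>CC(C)[C@H:6]1[S:8][O:5][C@H:9](C)[C@@H:7]1CC#N`. The exo methyl-bearing carbon at oxygen path: this sulfine has two forms, and this step starts from the one with the larger group on carbon across from the oxygen; its barrier and reaction energy count from that form alone. Then we write down the exo methyl-bearing carbon at carbon path, `CC(C)/[CH:6]=[S+:8]/[O-:5].C/[CH:9]=[CH:7]\CC#N>>CC(C)[C@H:6]1[S:8][O:5][C@H:7](CC#N)[C@@H:9]1C`. The exo methyl-bearing carbon at carbon path: this sulfine has two forms, and this step starts from the one with the larger group on carbon across from the oxygen; its barrier and reaction energy count from that form alone. Our last is the endo methyl-bearing carbon at oxygen path, `CC(C)/[CH:6]=[S+:8]/[O-:5].C/[CH:9]=[CH:7]\CC#N>>CC(C)[C@@H:6]1[S:8][O:5][C@H:9](C)[C@@H:7]1CC#N`. The endo methyl-bearing carbon at oxygen path: this sulfine has two forms, and this step starts from the one with the larger group on carbon across from the oxygen; its barrier and reaction energy count from that form alone.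

One convention goes on the board here: bond orders are Wiberg bond orders in the IAO basis, at B3LYP-D3(BJ)/def2-SVP. Now our questions. How far have the forming bonds come at each transition state? What barrier does each path have? And what do the two sides of each reaction come to?

Let us take the endo form of the pair that closes C6-C9 and O5-C7. The optimised structure has 2.21 Å for C6-C9 and 2.16 Å for O5-C7 at the transition state of the endo methyl-bearing carbon at carbon path, with a synchronicity of 0.90 at the transition state of the endo methyl-bearing carbon at carbon path. Here on average the two forming bonds stand at 36% of their change in bond order at the transition state of the endo methyl-bearing carbon at carbon path. Its exo partner closes the same two bonds. In the calculation we find 2.21 Å for C6-C9 and 2.16 Å for O5-C7 at the transition state of the exo methyl-bearing carbon at carbon path, with a synchronicity of 0.91 at the transition state of the exo methyl-bearing carbon at carbon path. For this path on average the two forming bonds stand at 36% of their change in bond order at the transition state of the exo methyl-bearing carbon at carbon path.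

Now we cross to the other pair, where C6-C7 and O5-C9 close, and we begin with its exo form. The computed geometry shows 2.25 Å for C6-C7 and 2.17 Å for O5-C9 at the transition state of the exo methyl-bearing carbon at oxygen path, alongside a synchronicity of 0.93 at the transition state of the exo methyl-bearing carbon at oxygen path. In bond-order terms, on average the two forming bonds stand at 34% of their change in bond order at the transition state of the exo methyl-bearing carbon at oxygen path. The endo form of this pair has 2.24 Å for C6-C7 and 2.17 Å for O5-C9 at the transition state of the endo methyl-bearing carbon at oxygen path and a synchronicity of 0.90 at the transition state of the endo methyl-bearing carbon at oxygen path. Here on average the two forming bonds stand at 35% of their change in bond order at the transition state of the endo methyl-bearing carbon at oxygen path.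

Where on its path does each of these structures stand? The transition state is early in all four paths.

We come to the energies, and unless the sentence names something else, read every energy as electronic energy at ωB97M-V/def2-TZVP on geometries from B3LYP-D3(BJ)/def2-SVP in the gas phase and every barrier as measured from the separated molecules. Setting the four paths side by side, in rising order of the barrier in electronic energy above the separated molecules at ωB97M-V/def2-TZVP//B3LYP-D3(BJ)/def2-SVP in the gas phase: the endo methyl-bearing carbon at carbon path, 18.7 kcal/mol, and the exo methyl-bearing carbon at carbon path, 18.7 kcal/mol, and the endo methyl-bearing carbon at oxygen path, 18.8 kcal/mol, and the exo methyl-bearing carbon at oxygen path, 19.2 kcal/mol, about the same. How wide is that spread? We are looking at a range of 0.5 kcal/mol between the lowest and the highest value of the barrier in electronic energy above the separated molecules at ωB97M-V/def2-TZVP//B3LYP-D3(BJ)/def2-SVP in the gas phase in the series. Let us put the two paths that close C6-C9 and O5-C7 next to each other: the barrier in electronic energy above the separated molecules at ωB97M-V/def2-TZVP//B3LYP-D3(BJ)/def2-SVP in the gas phase of the endo methyl-bearing carbon at carbon path and that of the exo methyl-bearing carbon at carbon path lie 0.0 kcal/mol apart, which counts as about the same. The exo methyl-bearing carbon at carbon path and the endo methyl-bearing carbon at carbon path lie too close to name a winner. Two more pairs deserve a look on the board. For the two exo paths, the barrier in electronic energy above the separated molecules at ωB97M-V/def2-TZVP//B3LYP-D3(BJ)/def2-SVP in the gas phase of the exo methyl-bearing carbon at carbon path and that of the exo methyl-bearing carbon at oxygen path lie 0.5 kcal/mol apart, which counts as about the same. Across the two bond pairs, the barrier in electronic energy above the separated molecules at ωB97M-V/def2-TZVP//B3LYP-D3(BJ)/def2-SVP in the gas phase of the endo methyl-bearing carbon at oxygen path and that of the exo methyl-bearing carbon at carbon path lie 0.1 kcal/mol apart, which counts as about the same.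

That leaves the products, and our last question: what does each path come to once its ring has closed? Writing the four values in a row, in rising order of the reaction energy in electronic energy between the separate, relaxed molecules of the two sides at ωB97M-V/def2-TZVP//B3LYP-D3(BJ)/def2-SVP in the gas phase: the endo methyl-bearing carbon at carbon path, -37.9 kcal/mol, and the exo methyl-bearing carbon at oxygen path, -37.8 kcal/mol, and the exo methyl-bearing carbon at carbon path, -37.1 kcal/mol, about the same; the endo methyl-bearing carbon at oxygen path, -35.3 kcal/mol.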